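`CCC[C@@H:2]1[CH:3]=[CH:6][CH:1]=[CH:8]1`

H2-C2 breaks and H2-C8 forms: one hydrogen leaves the ring carbon that bears the propyl chain and lands on the ring carbon next to it. In the drawn structures of `CCC[C@@H:2]1[CH:3]=[CH:6][CH:1]=[CH:8]1>>CCC[C:2]1=[CH:3][CH:6]=[CH:1][CH2:8]1` the double bonds move round as well. C2-C3 rises to a double bond and C6-C1 rises to a double bond, while C3-C6 drops to a single bond and C1-C8 drops to a single bond. The ring has five carbon atoms on both sides of the arrow, and the chain stays where it is.

How high is the saddle point of this shift, and what does the answer depend on? An energy needs a convention, and what follows is electronic energy at ωB97M-V/def2-TZVP on geometries from B3LYP-D3(BJ)/def2-SVP in the gas phase wherever nothing else is named, with each barrier counted from the reactant at its lowest located minimum.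

What does the bare climb come to? The calculation finds a barrier of 24.4 kcal/mol in electronic energy above the reactant at its lowest located minimum at ωB97M-V/def2-TZVP//B3LYP-D3(BJ)/def2-SVP in the gas phase.

What happens when the vibrations of the nuclei are counted at their lowest level? Here going from electronic energy to electronic energy with zero-point energy at B3LYP-D3(BJ)/def2-SVP in the gas phase lowers the barrier, counted from the reactant at its lowest located minimum, by 2.3 kcal/mol. On the better energies the same correction leaves a barrier of 22.1 kcal/mol in electronic energy with zero-point energy above the reactant at its lowest located minimum at ωB97M-V/def2-TZVP//B3LYP-D3(BJ)/def2-SVP in the gas phase.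

And with the thermal terms? For the heat content, going from electronic energy to enthalpy at B3LYP-D3(BJ)/def2-SVP in the gas phase lowers the barrier, counted from the reactant at its lowest located minimum, by 2.4 kcal/mol, and the result is a barrier of 22.0 kcal/mol in enthalpy above the reactant at its lowest located minimum at ωB97M-V/def2-TZVP//B3LYP-D3(BJ)/def2-SVP in the gas phase.

Which quantity enters a rate? The free energy of activation is the difference in free energy between the saddle point and the reactant, with thermal and entropic terms of both included. For this hydrogen shift the computed value is a barrier of 22.1 kcal/mol in free energy (harmonic, 1 atm) above the reactant at its lowest located minimum at ωB97M-V/def2-TZVP//B3LYP-D3(BJ)/def2-SVP in the gas phase.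

Does the standard state matter? One molecule goes in and one saddle point stands above it, and the answer is a barrier of 22.1 kcal/mol in free energy (harmonic, 1 M) above the reactant at its lowest located minimum at ωB97M-V/def2-TZVP//B3LYP-D3(BJ)/def2-SVP in the gas phase.

Now the level of theory, with the geometries kept as they are. Set side by side, the barrier in electronic energy above the reactant at its lowest located minimum in the gas phase, always with the saddle point and the minima on both sides as optimised at B3LYP-D3(BJ)/def2-SVP, comes to 24.3 kcal/mol at B3LYP-D3(BJ)/def2-SVP, 25.6 kcal/mol at B3LYP/6-31G(d), 25.1 kcal/mol at B3LYP-D3(BJ)/def2-TZVP, 23.8 kcal/mol at ωB97X-D/def2-SVP and 24.4 kcal/mol at ωB97M-V/def2-TZVP. Against the level of the geometries, going from B3LYP-D3(BJ)/def2-SVP to B3LYP/6-31G(d)//B3LYP-D3(BJ)/def2-SVP, in electronic energy in the gas phase, raises the barrier, counted from the reactant at its lowest located minimum, by 1.4 kcal/mol. With the triple-zeta basis, going from B3LYP-D3(BJ)/def2-SVP to B3LYP-D3(BJ)/def2-TZVP//B3LYP-D3(BJ)/def2-SVP, in electronic energy in the gas phase, moves the barrier, counted from the reactant at its lowest located minimum, by 0.8 kcal/mol, which counts as about the same. With the range-separated functional in the small basis, going from B3LYP-D3(BJ)/def2-SVP to ωB97X-D/def2-SVP//B3LYP-D3(BJ)/def2-SVP, in electronic energy in the gas phase, moves the barrier, counted from the reactant at its lowest located minimum, by 0.5 kcal/mol, which counts as about the same.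

One question on the free energy is still open: what do the soft vibrations of the propyl chain do to it when they are treated apart? With that treatment, going from electronic energy to free energy (low modes after Grimme, 1 atm) at B3LYP-D3(BJ)/def2-SVP in the gas phase lowers the barrier, counted from the reactant at its lowest located minimum, by 2.2 kcal/mol, and the hydrogen shift then faces a barrier of 22.2 kcal/mol in free energy (low modes after Grimme, 1 atm) above the reactant at its lowest located minimum at ωB97M-V/def2-TZVP//B3LYP-D3(BJ)/def2-SVP in the gas phase.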